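At the reactant end of the path the molecule is an open chain, `C/[C:4]([N:3]=[N+:8]=[N-:6])=[N:9]\C1CCC1`. Which atoms carry what? C4 holds a methyl group, a single bond to N3 and a double bond to N9. N9 carries a cyclobutyl group. That group is a ring of four carbon atoms. From N3 runs the azide group, with N3, N8 and N6 in a row, a formal positive charge on N8 and a formal negative charge on N6. N6 and N9 share no bond at this end.

What does the reaction make of this chain? As drawn, it reads `C/[C:4]([N:3]=[N+:8]=[N-:6])=[N:9]\C1CCC1>>C[c:4]1[n:3][n:8][n:6][n:9]1C1CCC1`.

As drawn, from left to right, this step is an azide-tetrazole ring closure.

The drawing shows which atoms meet: N9-N6 forms, and it closes a ring of five atoms, C4, N3, N8, N6 and N9. The methyl group stays on C4, the cyclobutyl group stays on N9, and both formal charges are gone on the right-hand side. No bond breaks as drawn.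

The drawing settles the connections and leaves the path open. Where on the path does the transition state lie? How high is it? How many stages does the path pass through? And how do the energies of the two ends compare?

Energies come in next: unless something else is named, an energy here is an electronic energy at B3LYP-D3(BJ)/def2-SVP in the gas phase, and a barrier is counted from the minimum at the reactant end of the path. By bond order is meant the Wiberg bond order in the IAO basis. The calculation also counts C4-N3, N9-C4 and N8-N6 among the bonds that change, each in its order. The bond to follow here is the new one.

The place to look at is the gap between N9 and N6 on the climb. 26% into the stretch of the path in which the bonds change, the electronic energy at B3LYP-D3(BJ)/def2-SVP in the gas phase stands at 13.1 kcal/mol above the minimum at the reactant end of the path; N9-N6 is 2.26 Å long (bond order 0.27).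

Where is the summit of the path? The transition state comes at 32% of the stretch of the path in which the bonds change. Judged by how far the bond changes have come, the transition state is early.

How high is that summit? The climb comes out as a barrier of 13.2 kcal/mol in electronic energy above the minimum at the reactant end of the path at B3LYP-D3(BJ)/def2-SVP in the gas phase. Beside it stands a barrier of 13.7 kcal/mol in electronic energy above the minimum at the reactant end of the path at ωB97M-V/def2-TZVP//B3LYP-D3(BJ)/def2-SVP in the gas phase.

How many stages does the path have? The path has a single stage.

At what place does the new ring bond pass its midpoint? N9-N6 is half changed at 58% of the stretch of the path in which the bonds change.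

The gap between N9 and N6 is the thing to look at once more, now on the other side of the summit. 77% into the stretch of the path in which the bonds change, the electronic energy at B3LYP-D3(BJ)/def2-SVP in the gas phase stands at 2.0 kcal/mol above the minimum at the reactant end of the path; N9-N6 is 1.67 Å long (bond order 0.87).

At 77% of that stretch the path is not yet at its end: the energy there lies 19.4 kcal/mol above the minimum at the product end of the path. The calculation finds a -17.4 kcal/mol reaction energy in electronic energy between the minima at the two ends of the path at B3LYP-D3(BJ)/def2-SVP in the gas phase.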